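In `c1cc(C[S:3][O:6][CH2:8][C:1]#[CH:5])ccn1>>c1cc(C[S@@:3]([CH:5]=[C:1]=[CH2:8])=[O:6])ccn1` the bond to make is C5-S3 and the bond to break is C8-O6. As drawn, from left to right, this step is a [2,3]-sigmatropic rearrangement of a propargylic sulfenate to an allenyl sulfoxide.

On the left stands `[CH:5]#[C:1][CH2:8][O:6][S:3]Cc1ccncc1`, a sulfenate. S3 has two single bonds, one to O6 and one to a methylene carbon attached to the pyridine ring, para to the ring nitrogen. O6 carries C8, a methylene carbon, and C8 carries C1, which is joined by a triple bond to C5, the alkyne end with one hydrogen. The five atoms S3, O6, C8, C1 and C5 make an open chain, and the new bond joins its two ends. On the right stands `[CH2:8]=[C:1]=[CH:5][S@@:3](=[O:6])Cc1ccncc1`, a sulfoxide. S3 has three neighbours there, O6, C5 and the methylene carbon on the pyridine side, and it is drawn with a defined configuration. O6 is bonded to S3 alone, as a terminal oxygen, and O6-S3 rises to a double bond. C8 is a methylene end with two hydrogens, and C1-C8 rises to a double bond. C5-C1 is a double bond on the right, so C1 is the central carbon of an allene, and C5 carries S3 and one hydrogen.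

The energies are electronic, in the gas phase; the geometries come from B3LYP-D3(BJ)/def2-SVP and stay the same at both levels; each reaction energy is taken between the reactant and the product, each at its lowest located minimum. At B3LYP-D3(BJ)/def2-SVP this step's reaction energy is 2.2 kcal/mol; at ωB97M-V/def2-TZVP it is -4.7 kcal/mol; the shift is -6.9 kcal/mol; the two levels give the reaction energy opposite signs. For this class (89 counted steps), the median shift is -7.8 kcal/mol, with eight of ten between -9.2 kcal/mol and -6.7 kcal/mol; this step is among those counted and lies inside that span. With a further step of this class in hand, the reaction energy at ωB97M-V/def2-TZVP is estimated as the one at B3LYP-D3(BJ)/def2-SVP less 7.8 kcal/mol, with a margin of 1.4 kcal/mol, that span's farthest reach from its median; the margin tells how well the one level can stand in for the other in this class, not how accurate either is. This step by the rule: 2.2 kcal/mol less 7.8 kcal/mol comes to -5.6 kcal/mol; at ωB97M-V/def2-TZVP the calculation gives -4.7 kcal/mol, 0.9 kcal/mol away, inside the margin.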